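The reactant is an open chain in which an ether oxygen joins a crotyl group to a vinyl carbon, and the other vinyl carbon carries a hydroxymethyl group: `C/[CH:8]=[CH:5]/[CH2:2][O:3]/[CH:9]=[CH:4]\CO>>C[C@@H:8]([CH:5]=[CH2:2])[C@H:4](CO)[CH:9]=[O:3]`. On the way to the aldehyde drawn on the right, C4-C8 forms and O3-C2 breaks, and the reacting atoms meet in a chair ring of six atoms at the transition state.

Reactant end of the path, transition state, product end: in that order, the labelled atoms' IAO charges, at B3LYP-D3(BJ)/def2-SVP, in e: C4 -0.20, -0.19, -0.16; C9 0.04, 0.11, 0.28; O3 -0.35, -0.43, -0.38; C2 -0.04, -0.14, -0.30; C5 -0.16, -0.17, -0.13; C8 -0.11, -0.05, -0.08. C2 is the methylene carbon of the crotyl group, bonded to the ether oxygen in the reactant and drawn as the terminal alkene carbon in the product; the largest shift toward negative charge among the labelled atoms on the way to the transition state is C2's: 0.10 e.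

Once more in the order reactant end of the path, transition state, product end, the bonds that change have these Wiberg orders (IAO basis, at B3LYP-D3(BJ)/def2-SVP): C4-C8 0.00, 0.26, 0.95; O3-C2 0.92, 0.37, 0.00; C9-O3 1.02, 1.38, 1.90; C2-C5 1.03, 1.43, 1.97; C4-C9 1.87, 1.50, 0.99; C5-C8 1.91, 1.50, 1.01. O3-C2 is the bond between the ether oxygen and that methylene carbon, whereas C4-C8 joins the vinyl carbon bearing the hydroxymethyl group to the alkene carbon bearing the methyl group; at the transition state O3-C2, which breaks, has gone through 60% of its change in bond order, the most among the bonds that form or break, and C4-C8, which forms, through 27%, the least. The synchronicity at the transition state is 0.62: it is counted only over the bonds that form or break (C4-C8 and O3-C2), not over those that only change their order, and 1 would mean that all of them have gone through the same share of their change in bond order. O3-C2 makes up 57% of the stretching of the two forming and breaking bonds in the transition state's imaginary mode (369i cm-1): the largest share. At C2 two of the changing bonds end, the one to the ether oxygen O3 and the one to the alkene carbon C5. The Wiberg orders of an atom's own changing bonds, summed at the reactant end of the path, then at the transition state, then at the product end: C2 (O3-C2 and C2-C5): 1.95, 1.80, 1.97, with its lowest value at the transition state. For this rearrangement of the allyl vinyl ether chain into the aldehyde, the calculation finds a barrier in electronic energy above the reactant at its lowest located minimum at ωB97M-V/def2-TZVP//B3LYP-D3(BJ)/def2-SVP in the gas phase that comes to 29.2 kcal/mol.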